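Trust nothing but the drawing to begin with: `COc1ccc(-c2ccc[c:9]([C:1](=O)[N:4]=[N+:6]=[N-:7])c2)cc1>>COc1ccc(-c2ccc[c:9]([N:4]=[C:1]=O)c2)cc1.[N:6]#[N:7]`. C1 is a carbonyl carbon with three neighbours: its oxygen, the ring carbon C9 and N4. N4 opens a chain of three nitrogens, N4, N6 and N7, with a formal plus charge on N6 and a formal minus charge on N7. C9 belongs to a six-membered ring; one ring carbon away from it sits the second aryl ring, which carries a methoxy group opposite the link between the rings.

Now compare the two sides, atom by atom. On the right, C9 is bonded to N4 and C1 has lost its tie to the ring, so C9-N4 forms and C9-C1 breaks. N4-N6 breaks as well, and N6 and N7 leave as a separate molecule, `N#N`. N6-N7 rises to a triple bond, C1-N4 rises to a double bond, and C1 stands between N4 and its oxygen. That makes one bond that forms and two that break, and the methoxy group and the second ring are untouched in the drawing.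

As drawn, from left to right, this step is a Curtius rearrangement.

Any height needs a convention: barriers are counted from the minimum at the reactant end of the path; unless something else is named they are given in electronic energy, in the gas phase, at B3LYP-D3(BJ)/def2-SVP. For the progress of each bond, bond orders are Wiberg bond orders in the IAO basis and charges are IAO charges.

Where does the transition state lie? In the calculation, the transition state comes at 22% of the stretch of the path in which the bonds change. How far have the bond changes come there? Judged by how far the bond changes have come, the transition state is early. Check the atoms around N4 at that very point: 22% into the stretch of the path in which the bonds change, the electronic energy at B3LYP-D3(BJ)/def2-SVP in the gas phase stands at 40.9 kcal/mol above the minimum at the reactant end of the path; C9-N4 is 2.12 Å long (bond order 0.18), C9-C1 is 1.56 Å long (0.80), N4-N6 is 1.76 Å long (0.52). Is N4-N6 truly ahead of both bonds at C9 there? At the transition state, C9-N4 is less advanced than N4-N6, and at the transition state, C9-C1 is less advanced than N4-N6.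

How high is the climb? The calculation finds a 40.9 kcal/mol barrier in electronic energy above the minimum at the reactant end of the path at B3LYP-D3(BJ)/def2-SVP in the gas phase. Beside that figure stands a 31.7 kcal/mol barrier in electronic energy above the minimum at the reactant end of the path at ωB97M-V/def2-TZVP//B3LYP-D3(BJ)/def2-SVP in the gas phase.

Do the three drawn bonds change together or one after the other? Along the path C9-N4 lags behind N4-N6, and along the path N4-N6 changes before C9-C1. At which point is each of them half changed? N4-N6 is half changed at 17% of the stretch of the path in which the bonds change, C9-N4 is half changed at 44% of that stretch, and C9-C1 is half changed at 44% of that stretch. The path runs in one stage.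

What is left of C9-C1 and N4-N6 at the last point of the stretch? 100% into the stretch of the path in which the bonds change, the electronic energy at B3LYP-D3(BJ)/def2-SVP in the gas phase stands at 29.9 kcal/mol below the minimum at the reactant end of the path; C9-N4 is 1.44 Å long (bond order 0.95), C9-C1 is 2.14 Å long (0.05), N4-N6 is 2.72 Å long (0.01).

The point at 100% of that stretch is not the path's end: its energy stands 16.5 kcal/mol above the minimum at the product end of the path. The step as drawn has a reaction energy in electronic energy between the minima at the two ends of the path at B3LYP-D3(BJ)/def2-SVP in the gas phase that comes to -46.4 kcal/mol. This step's reaction energy is better taken from ωB97M-V/def2-TZVP, which on the same geometries gives -54.3 kcal/mol.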